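The forecaster could see the structures, the bonds that change, the level and the medium. It could see no number from the calculation. I start where it started.

The reaction as drawn is `O=c1o[cH:1][cH:9][cH:8][cH:4]1.c1coc([CH:5]=[CH2:6])c1>>O=C1O[C@@H:1]2[CH:9]=[CH:8][C@H:4]1[CH2:6][C@@H:5]2c1ccco1`. As drawn, from left to right, this step is a Diels-Alder reaction of a 2-pyrone with an alkene. Partner A is `O=c1[cH:4][cH:8][cH:9][cH:1]o1`, which bears C1, C4, C8 and C9, and partner B is `[CH2:6]=[CH:5]c1ccco1`, which bears C5 and C6.

I read the atoms off. Partner A is a six-membered ring with one ring oxygen and a carbonyl carbon beside it. C1 stands next to the ring oxygen. C4 stands next to the carbonyl carbon. C8 and C9 lie between them. Partner B carries a furan ring on C5, and C6 is the methylene end of the vinyl group. Two bonds form, C4-C6 and C1-C5. C8-C9 rises to a double bond. C4-C8, C9-C1 and C6-C5 each drop to a single bond.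

Now the forecaster's reasoning. It reasoned that the carbonyl would pull density out of partner A. The forecaster thought that the furan ring would push density into the vinyl group. That match of polarity should ease the climb. Partner A should also give up a ring stabilisation on the way to the adduct, and that loss should push the barrier up again. The forecaster concluded with one figure for the climb from the complex of the two partners.

The two new bonds should be unequal. The forecaster mistook C4 for the more electron-poor end of the ring, when that end is in fact C1. From that premise it reasoned that the open methylene end C6 would bond to C4 and that this pairing would dominate. C4-C6 should therefore be the shorter bond, while C1-C5 should stay longer at the substituted C5. The forecaster guessed a length for each bond.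

Both bonds should still be long against the final single bonds, and the ring of partner A should have only begun to pucker. The forecaster concluded that the transition state would be early.

Now I go to the calculation. I stand at the saddle point. The path runs in one stage.

I take the bond to the methylene end. The optimised structure has C4-C6 at 2.08 Å at the transition state. The forecast of 2.12 Å for C4-C6 turned out 0.04 Å too long, which counts as a hit.

Then comes the bond to the carbon with the furan ring. There the calculation has C1-C5 at 2.30 Å. The forecast of 2.45 Å for C1-C5 turned out 0.15 Å too long, which counts as a hit.

I want a yardstick for both. The yardstick comes with C4-C6 at 1.56 Å at the product end of the path and C1-C5 at 1.56 Å.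

Now I turn from lengths to bond orders. The charges are IAO charges and the bond orders are of Wiberg's kind, in the IAO basis, at B3LYP-D3(BJ)/def2-SVP. The two forming bonds come in with a C4-C6 bond order of 0.47 at the transition state and a C1-C5 bond order of 0.33. How far has each travelled? C4-C6 stands at 48% of its change in bond order, and C1-C5 stands at 35% of its change in bond order. The two forming bonds have made 41% of their change in bond order on average.

That brings me to the look of the saddle point. The blind forecast that the transition state would be early does not hold: the transition state is central.

I check the bonds inside the partners next. Between the reacting ends of partner A I read a C4-C8 bond order of 1.30 at the transition state, a C8-C9 bond order of 1.49 and a C9-C1 bond order of 1.37. The vinyl bond of partner B comes in with a C6-C5 bond order of 1.39.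

Has charge crossed between the partners? Partner B has given up 0.03 e of charge at the transition state, and partner A has taken up 0.03 e of charge at the transition state.

Energies come next. Unless the sentence names something else, read every energy as electronic energy at ωB97M-V/def2-TZVP on geometries from B3LYP-D3(BJ)/def2-SVP in the gas phase and every barrier as measured from the complex of the two partners.

Which pair of orbitals lies closer? The gap from the HOMO of partner A to the LUMO of partner B at B3LYP-D3(BJ)/def2-SVP, 5.7 eV, is larger than the gap from the HOMO of partner B to the LUMO of partner A at B3LYP-D3(BJ)/def2-SVP, 3.9 eV.

What does it cost to bend the partners? The electronic distortion energy of partner A at B3LYP-D3(BJ)/def2-SVP in the gas phase, 22.7 kcal/mol, is larger than that of partner B, 13.0 kcal/mol. Against that stands an electronic interaction energy of -18.9 kcal/mol between the two distorted partners at the transition state at B3LYP-D3(BJ)/def2-SVP in the gas phase.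

I go on to the climb itself. From the separated molecules it comes out as a barrier of 16.8 kcal/mol at B3LYP-D3(BJ)/def2-SVP in the gas phase, in electronic energy, above the separated molecules. Counted the other way I get a barrier of 22.8 kcal/mol at B3LYP-D3(BJ)/def2-SVP in the gas phase, in electronic energy, above the complex of the two partners. One caution: in a basis of this size each partner borrows the other's basis functions once the two are close, which lowers the complex and the transition state by a few kcal/mol against the separated molecules (basis-set superposition).

What does a medium around the molecules do? Going from the gas phase to the SMD (solvation model based on density) continuum model of toluene at B3LYP-D3(BJ)/def2-SVP, in electronic energy, moves the barrier, counted from the separated molecules, by 0.7 kcal/mol: the two values count as about the same. Going from the gas phase to the SMD (solvation model based on density) continuum model of acetonitrile at B3LYP-D3(BJ)/def2-SVP, in electronic energy, moves the barrier, counted from the separated molecules, by 0.4 kcal/mol: the two values count as about the same.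

I rescore the same structures and get a barrier of 22.7 kcal/mol at B3LYP-D3(BJ)/6-31G(d)//B3LYP-D3(BJ)/def2-SVP in the gas phase, in electronic energy, above the complex of the two partners, a barrier of 23.6 kcal/mol at M06-2X/6-311+G(d,p)//B3LYP-D3(BJ)/def2-SVP in the gas phase, in electronic energy, above the complex of the two partners and a barrier of 27.6 kcal/mol at ωB97X-D/def2-TZVP//B3LYP-D3(BJ)/def2-SVP in the gas phase, in electronic energy, above the complex of the two partners.

Last comes a barrier of 25.6 kcal/mol at ωB97M-V/def2-TZVP//B3LYP-D3(BJ)/def2-SVP in the gas phase, in electronic energy, above the complex of the two partners. The blind forecast of 22.0 kcal/mol for the barrier in electronic energy above the complex of the two partners at ωB97M-V/def2-TZVP//B3LYP-D3(BJ)/def2-SVP in the gas phase turned out 3.6 kcal/mol too low.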